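`c1cc([C:5]([CH2:9][O:2][CH:7]=[CH2:3])=[CH2:4])ccn1`

The ring in which everything happens has six atoms: C3, C7, O2, C9, C5 and C4. In the reactant `c1cc([C:5]([CH2:9][O:2][CH:7]=[CH2:3])=[CH2:4])ccn1` five links of this chain are already there. C3 and C7 are joined by the vinyl double bond, C7 is bonded to the ether oxygen O2, O2 to the methylene carbon C9, C9 to C5, and C5 carries both the pyridyl ring and a double bond to the terminal methylene C4. Only C3 and C4, the two ends of the chain, are unconnected.

The product `c1cc([C:5](=[CH2:9])[CH2:4][CH2:3][CH:7]=[O:2])ccn1` tells what has to happen. C3-C4 forms. O2-C9 breaks. C7-O2 rises to a double bond and becomes the aldehyde group, and C9-C5 rises to a double bond as well. C3-C7 drops to a single bond, and so does C5-C4. The pyridyl ring stays on C5 throughout.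

What shape does the ring of reacting atoms take at the saddle point? In the optimised structure the six atoms form a boat.

Three things are open. Does the path pass through an intermediate? Where on it does the transition state lie? And how far has each of the two sigma bonds come when the top is reached?

On the number of stages, the path runs in one stage.

To speak of bonds in change, a measure is needed: by bond order is meant the Wiberg bond order in the IAO basis, by charge the IAO charge. With that measure, the transition state lies at 43% of the stretch of the path in which the bonds change, and judged by how far the bond changes have come, the transition state is central.

Which sigma bond has come further at that place? In the calculation O2-C9 is further along than C3-C4 at the transition state.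

How high is the top? A convention comes in here: unless something else is named, an energy here is an electronic energy at B3LYP-D3(BJ)/def2-SVP in the gas phase, and a barrier is counted from the minimum at the reactant end of the path. The saddle point stands for a barrier of 29.3 kcal/mol in electronic energy above the minimum at the reactant end of the path at B3LYP-D3(BJ)/def2-SVP in the gas phase. A single-point energy on the same geometry yields a barrier of 34.6 kcal/mol in electronic energy above the minimum at the reactant end of the path at ωB97M-V/def2-TZVP//B3LYP-D3(BJ)/def2-SVP in the gas phase.

Now along the path itself. Just past the top, the things to look at are the gap between the two carbon ends and the stretched ether link: 49% into the stretch of the path in which the bonds change, the electronic energy at B3LYP-D3(BJ)/def2-SVP in the gas phase stands at 28.7 kcal/mol above the minimum at the reactant end of the path; C3-C4 is 2.29 Å long (bond order 0.41), O2-C9 is 2.00 Å long (0.33).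

What remains to look at is the product end of the stretch, where the new carbon-carbon link and the distance from the oxygen to its former partner tell how things stand: 100% into that stretch the energy stands at -0.4 kcal/mol; C3-C4 is 1.65 Å long (bond order 0.92), O2-C9 is 2.42 Å long (0.03).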